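Here is the reaction: `C1(=O)c2cc(OCCC[N:8]3CC[C@H](C3)O)ccc2CCN1C.[CH3:5][Br:2]>>CN1CCc2ccc(OCCC[N@+:8]3([CH3:5])CC[C@@H](O)C3)cc2C1=O.[Br-:2]`. How high is its barrier, and how long are the two changing bonds at the saddle point?

Seeing only these structures, the forecaster thought that N8 would attack C5 from the back and displace bromide. The drawing shows a displacement of halide from an alkyl halide by a tertiary amine. Read the drawing carefully: N8-C5 forms and C5-Br2 breaks, and the products are a cationic nitrogen and a bromide anion.

Let us walk through how the forecaster reasoned about the barrier. It reasoned that two neutral molecules would turn into a pair of opposite charges, and that this separation would push the barrier up. A methyl carbon should be easy to reach, bromide should leave readily, and N8 should be a fairly strong nucleophile. The forecaster judged that the electronic barrier should be moderate. Joining two molecules should then add a further cost in lost translational and rotational entropy. The forecaster thought the ring hydroxyl group might lean toward the bromide and take something off.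

The lengths came from a separate line of thought. The forecaster reasoned that pulling charges apart would push the transition state late. The carbon-bromine bond would have to stretch a long way before the ionic attraction paid off. C5-Br2 should therefore be elongated well beyond its normal length. N8-C5 should be fairly short and should remain clearly longer than the bond in a finished ammonium ion.

Keep those expectations in mind while we put numbers on your two questions, taking the energy and then the geometry.

The origin of both energies and geometries is a neural network potential named OrbMol v2. For the energies, the scale is gas-phase free energy (low modes after Grimme, at 298 K and 1 atm), from the separated molecules, where nothing else is named. The climb comes out as a barrier of 32.3 kcal/mol. The blind guess of 25.0 kcal/mol for the barrier turned out 7.3 kcal/mol too low. The barrier rests on one starting conformer.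

Now look at the transition state itself. Its three reacting atoms lie in a line, with N8-C5-Br2 at 179° in the transition structure. A word on terms will help here: GFN2-xTB gave charges and Wiberg bond orders. The computed structure carries a bond order of 0.36 for N8-C5 in the transition structure, beside a bond order of 0.59 for C5-Br2.

For the lengths, a yardstick helps, so take the two drawn sides of the reaction. The calculation yields a C5-Br2 separation of 1.94 Å at the path's reactant end, and on the other side of the reaction it has an N8-C5 distance of 1.49 Å at the path's end. Between these two pictures stands the saddle point, and the forming bond there shows N8-C5 measuring 1.97 Å in the transition state. The forecast of 2.10 Å for N8-C5 ended up 0.13 Å too long. The breaking bond in the same structure shows a C5-Br2 distance of 2.44 Å in the transition state. The forecast of 2.45 Å for C5-Br2 proved 0.01 Å too long. The potential was fitted to ωB97M-V with def2-TZVPD.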